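Question: follow the step `COC(=O)c1ccc([C:2]#[CH:8])cc1.C[S:9][OH:6]>>COC(=O)c1ccc(/[CH:2]=[CH:8]/[S@:9](C)=[O:6])cc1` along its path and state how high its barrier is, where its transition state lies and whether its bonds change together.

Answer: in `[CH:8]#[C:2]c1ccc(C(=O)OC)cc1` the terminal alkyne carbon C8 carries one hydrogen, and its neighbour C2 carries the benzene ring, with the methyl ester group at the para position of that ring. In `C[S:9][OH:6]` the sulfur S9 carries a methyl group and O6, and O6 carries H6. In the product `COC(=O)c1ccc(/[CH:2]=[CH:8]/[S@:9](C)=[O:6])cc1`, the former H6 sits on C2 and S9 on C8, O6 stays on S9 as the sulfoxide oxygen, S9 keeps its methyl group, and C2 and C8 are joined by a double bond.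

As drawn, from left to right, this step is a syn addition of a sulfenic acid to an alkyne over five centres, giving the vinyl sulfoxide.

Two bonds form, C2-H6 and C8-S9, and one breaks, O6-H6. So H6 passes from O6 to C2, and S9 bonds to C8, the alkyne carbon that bears a hydrogen of its own. The drawing leaves three things open: the height of the barrier, the place of the transition state on the path and the timing of the bonds.

Barriers are counted from the complex of the two partners; unless something else is named they are given in electronic energy, in the gas phase, at B3LYP-D3(BJ)/def2-SVP. The bond orders are of Wiberg's kind, in the IAO basis.

The atoms to watch on the path are H6 with its partners O6 and C2, and S9 with its partner C8. 1% into the stretch of the path in which the bonds change, the electronic energy at B3LYP-D3(BJ)/def2-SVP in the gas phase stands at 10.1 kcal/mol above the complex of the two partners; C2-H6 is 1.98 Å long (bond order 0.06), C8-S9 is 2.84 Å long (0.07), O6-H6 is 0.99 Å long (0.80). The path has a single stage.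

Where does the transition state lie? The transition state lies at 49% of the stretch of the path in which the bonds change. How far have the bond changes come there? Judged by how far the bond changes have come at the transition state, 39% on average (under 40% early, over 60% late), the transition state is early; the per cent of the stretch says where it lies on the way, which is another measure. How high is the climb to that point? The climb comes out as a barrier of 18.8 kcal/mol in electronic energy above the complex of the two partners at B3LYP-D3(BJ)/def2-SVP in the gas phase. A second calculation on the same geometry gives a barrier of 20.8 kcal/mol in electronic energy above the complex of the two partners at ωB97M-V/def2-TZVP//B3LYP-D3(BJ)/def2-SVP in the gas phase.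

Do O6-H6 and C2-H6 change together or one after the other? Along the path O6-H6 and C2-H6 change together. And how do these two stand at the transition state? O6-H6 and C2-H6 are about equally far along at the transition state. And what of C8-S9, the other new bond? C8-S9 is half changed at 49% of the stretch of the path in which the bonds change.

Beyond the transition state, H6 and O6 are the atoms to look at again. 77% into the stretch of the path in which the bonds change, the electronic energy at B3LYP-D3(BJ)/def2-SVP in the gas phase stands at 0.8 kcal/mol below the complex of the two partners; C2-H6 is 1.11 Å long (bond order 0.82), C8-S9 is 2.04 Å long (0.75), O6-H6 is 1.73 Å long (0.10).

The point at 77% of that stretch is not the path's end: its energy stands 16.1 kcal/mol above the minimum at the product end of the path. The calculation gives a -16.9 kcal/mol reaction energy in electronic energy between the minima at the two ends of the path at B3LYP-D3(BJ)/def2-SVP in the gas phase. The def2-SVP basis is too small for the bonds of oxidised sulfur. On the same geometries the more reliable ωB97M-V/def2-TZVP gives this step a reaction energy of -25.2 kcal/mol.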